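`C[C:8]1(C)[O:6][CH:1]=[C:3]1Cl>>C[C:8](C)=[C:3](Cl)[CH:1]=[O:6]`

`C[C:8]1(C)[O:6][CH:1]=[C:3]1F>>C[C:8](C)=[C:3](F)[CH:1]=[O:6]`

The pair shown is made of two reactions of a single class: from left to right as drawn, a four-electron ring opening of a 2H-oxete each time.

The single change between the two structures is the halogen on C3: chlorine in the chloro member, fluorine in the fluoro member. On the left-hand side of each reaction stands a four-membered ring with one oxygen atom. Its atoms run O6, C1, C3, C8 and back to O6, with a double bond between C1 and C3 and two methyl groups on C8. On the right-hand side stands an open chain that ends in an aldehyde group at C1. In both reactions O6-C8 breaks, so the ring is gone. O6-C1 rises to a double bond, C3-C8 rises to a double bond, and C1-C3 drops to a single bond. On each side the halogen sits on C3, itself an atom whose bonds change and the neighbour of C8, one end of the bond that breaks.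

A difference of 1.0 kcal/mol or less is too close to call; above that, the lower reaction energy is the more negative or less positive one; a reaction energy is, for both members, the difference between the reactant and the product, each at its lowest located minimum, left-hand side subtracted from right-hand side; at neither level is a structure relaxed again: reactants and products stand as optimised at B3LYP-D3(BJ)/def2-SVP; neither the kind of energy nor the medium changes: each number is an electronic reaction energy in the gas phase.

The chloro member has a reaction energy of -26.7 kcal/mol at B3LYP/def2-SVP, the fluoro member one of -32.5 kcal/mol: the fluoro member is lower in reaction energy by 5.8 kcal/mol.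

Taken at B3LYP-D3(BJ)/def2-SVP, the reaction energy is -27.1 kcal/mol in the chloro member's case and -32.5 kcal/mol in the fluoro member's; the two differ by 5.4 kcal/mol, with the fluoro member the lower.

Run the fluoro member's reaction forwards and the chloro member's backwards, on paper: the energy of that exchange is the fluoro member's reaction energy less the chloro member's.

The step from B3LYP/def2-SVP to B3LYP-D3(BJ)/def2-SVP changes the reaction energy of the chloro member by -0.4 kcal/mol and that of the fluoro member by 0.0 kcal/mol; the difference reads -5.8 kcal/mol at B3LYP/def2-SVP and -5.4 kcal/mol at B3LYP-D3(BJ)/def2-SVP and so changes by 0.4 kcal/mol.

For 368 pairs from 264 reactions of the class, a pair's difference changes by a median of 0.3 kcal/mol, against 0.6 kcal/mol for a reaction energy alone, both as sizes; in eight pairs out of ten the change is 0.6 kcal/mol or less; of 310 pairs with a lower member at B3LYP/def2-SVP, that member is still the lower at B3LYP-D3(BJ)/def2-SVP in 297, the other one in none, and the call is too close in 13; that count includes this pair.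

For one more pair from the class, estimate the difference at B3LYP-D3(BJ)/def2-SVP by the one at B3LYP/def2-SVP; eight times out of ten the two lie within 0.6 kcal/mol; the lower member stays the lower in 297 of 310 pairs that can be ranked; one reaction energy alone shifts by 0.6 kcal/mol in the median, at least double the 0.3 kcal/mol of a difference; the accuracy of either level is not what these counts test.

The rule, applied to this pair, misses by 0.4 kcal/mol, within the 0.6 kcal/mol allowed; at B3LYP/def2-SVP as at B3LYP-D3(BJ)/def2-SVP, the lower reaction energy belongs to the fluoro member.

How often such an estimate holds was counted on some computed cases of the class; for further cases it may hold less often.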